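The question is which bonds change in `FC(F)(F)[C:9]#[N+:2][O-:8].C/[N:1]=[CH:4]/CC(F)(F)F>>C[N:1]1[C:9](C(F)(F)F)=[N:2][O:8][C@H:4]1CC(F)(F)F`, what barrier the step has, where that barrier stands among steps of its class, and what to allow for on a next step of the class.

C9 of the nitrile oxide `[O-:8][N+:2]#[C:9]C(F)(F)F` bears a trifluoromethyl group and is triply bonded to N2, which carries the formal positive charge and is joined to O8, the atom with the formal negative charge. In the imine `C/[N:1]=[CH:4]/CC(F)(F)F`, N1 bears a methyl group and is doubly bonded to C4, and C4 bears one hydrogen and a methylene group that ends in a trifluoromethyl group. The one trifluoromethyl group therefore stands directly on a reacting atom, C9, and the other stands one carbon removed from a reacting atom, C4. As drawn, from left to right, this step is a 1,3-dipolar cycloaddition of a nitrile oxide to an imine.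

Two bonds form: C9-N1 joins the carbon of the nitrile oxide to the nitrogen of the imine, and O8-C4 joins the oxygen of the nitrile oxide to the carbon of the imine. C9 and O8 are the two ends of the chain C9, N2, O8, and N1 and C4 are the two atoms of the imine double bond. In the same step C9-N2 drops to a double bond and N1-C4 drops to a single bond. O8-N2 is drawn as a single bond on both sides. At the saddle point the reacting atoms form a ring of five atoms.

The product `C[N:1]1[C:9](C(F)(F)F)=[N:2][O:8][C@H:4]1CC(F)(F)F` holds a new five-membered ring and no formal charges: N1 now bears the methyl group, C9 and C4, while C4, a stereocentre as drawn, bears O8, N1, hydrogen and the methylene group.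

Geometries from B3LYP-D3(BJ)/def2-SVP; on them electronic energies in the gas phase, barriers from the separated molecules. This step's barrier reads 9.8 kcal/mol at B3LYP/def2-SVP and 3.1 kcal/mol at B3LYP-D3(BJ)/def2-SVP, a move by -6.7 kcal/mol. For that change the class's median is -7.9 kcal/mol over 57 steps computed alike; eight of ten lie between -9.2 kcal/mol and -5.7 kcal/mol; this step lies inside that span. What to allow for on a next step of this class computed alike: 2.2 kcal/mol around the barrier at B3LYP/def2-SVP with the class's median added, as in eight of ten or more of these steps. For this step too the sum came within the allowance: 1.9 kcal/mol, 1.2 kcal/mol from its barrier at B3LYP-D3(BJ)/def2-SVP; with nothing added the two barriers lie 6.7 kcal/mol apart; this step is itself among the 57 steps counted.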